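How high a barrier stands between this aryl radical and the ring it can close? The step as drawn is `c1(C(=O)N(c2[c:6]ccc(c2OC)C(C2CCN(C)CC2)=O)C[CH:5]=[CH2:7])ccc(cc1)F>>Fc1ccc(cc1)C(N1C[C@H:5]([CH2:7])[c:6]2ccc(c(c21)OC)C(=O)C1CCN(C)CC1)=O`. As drawn, the step is an attack of an aryl radical on an allyl group that makes a five-membered ring.

Look at the left side. C6 is the aromatic carbon with the open valence. Its neighbour on one side carries the amide nitrogen, and that nitrogen holds two groups: a para-fluorobenzoyl group and the allyl chain, whose alkene carbons are C5 and C7. Next around the aromatic ring from the nitrogen-bearing carbon comes the carbon with the methoxy group, and then the carbon with the ketone, whose other side is a piperidine ring with a methyl group on its nitrogen. None of these groups on the far side of the aromatic ring is bonded to a reacting atom.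

Now compare the two sides. C5-C6 forms, and C7-C5 falls to a single bond. Nothing is drawn as breaking. In the product, C5 is a ring member and C7 is a methylene carbon attached to the ring, carrying the open valence.

Two questions come out of that. How close are C5 and C6 at the saddle point? How much has the alkene stretched there?

The reactant has C7-C5 measuring 1.32 Å at the reactant end. The transition state shows C5-C6 of length 2.29 Å in the transition structure, beside C7-C5 of length 1.35 Å at the transition state. The product has C5-C6 measuring 1.53 Å at the product end of the path and C7-C5 measuring 1.49 Å at the end of the path.

What does closing the ring cost? Energies and geometries were obtained with a neural network potential named OrbMol v2. For this step, barriers count from the minimum on the reactant side, as gas-phase electronic energy. The ring closure needs a barrier of 5.7 kcal/mol. And where does the step finish? The calculation places it at a reaction energy of -31.2 kcal/mol, between the two end minima. The path began from one starting conformer. The potential imitates ωB97M-V/def2-TZVPD.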